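Methyl member: `C[C:2](C)=[N+:5]=[N-:4].C/[CH:8]=[CH:7]/C>>C[C:2]1(C)[N:5]=[N:4][C@H:7](C)[C@H:8]1C`
Methylthio member: `C[C:2](C)=[N+:5]=[N-:4].CS/[CH:8]=[CH:7]/C>>CS[C@@H:8]1[C:2](C)(C)[N:5]=[N:4][C@H:7]1C`

Each of the two reactions drawn here, read from left to right, is a 1,3-dipolar cycloaddition of a diazo compound to an alkene.

One change separates the two: the group on C8 is methyl in the methyl member and methylthio in the methylthio member. That group sits directly on a reacting atom: C8 is one end of the new bond C2-C8. In the methylthio member, sulfur is the atom attached to C8, and the sulfur carries a methyl group. Everything else is shared. In the diazo partner, C2 carries two methyl groups and is double-bonded to N5, which has the formal positive charge and is double-bonded in turn to the terminal N4, with the formal negative charge. The alkene partner has C7 double-bonded to C8, C7 carries a methyl group, and the groups on C7 and C8 are drawn trans. In both reactions two bonds form, C2-C8 and N4-C7, and nothing is drawn as breaking. C8-C7 drops to a single bond, and so does C2-N5. Each product is a neutral pyrazoline, a five-membered ring of C2, N5, N4, C7 and C8 with a double bond between the two nitrogens. Its ring keeps the methyl groups on C2 and C7, and C8 bears the member's own group.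

No structure is optimised anew for either level: the geometries are those of B3LYP-D3(BJ)/def2-SVP; every barrier below is an electronic energy in the gas phase; a barrier means, for both members, the height above the separated molecules; a gap is called only where it is larger than 1.0 kcal/mol.

At B3LYP/def2-SVP the barrier is 21.2 kcal/mol for the methyl member and 22.6 kcal/mol for the methylthio member: the two lie 1.4 kcal/mol apart, and the methyl member has the lower barrier.

At B3LYP-D3(BJ)/def2-SVP one finds a barrier of 12.2 kcal/mol for the methyl member and of 12.0 kcal/mol for the methylthio member: 0.2 kcal/mol apart, and so too close to call.

Between B3LYP/def2-SVP and B3LYP-D3(BJ)/def2-SVP the two barriers move by -9.0 kcal/mol (the methyl member) and -10.6 kcal/mol (the methylthio member); the gap, the methylthio member's barrier less the methyl member's, goes from +1.4 kcal/mol to -0.2 kcal/mol: a move of 1.6 kcal/mol.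

Taking the counted pairs of the class together, 122 pairs of 139 reactions, a gap moves by 0.5 kcal/mol in the median where a barrier moves by 7.0 kcal/mol (sizes alone), and by 1.1 kcal/mol or less in eight pairs of ten; where the gap is called at B3LYP/def2-SVP, in 102 pairs, the order holds at B3LYP-D3(BJ)/def2-SVP in 97, turns in none and is too close to call in 5; this pair is among those counted.

With a further pair of the class in view, the gap at B3LYP/def2-SVP stands for the gap at B3LYP-D3(BJ)/def2-SVP, give or take 1.1 kcal/mol in eight cases of ten; against a gap's 0.5 kcal/mol, a barrier's own median move is 7.0 kcal/mol: twice as much or more; what is counted is how the change of level carries through a pair, not the error of either level.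

The gap of this pair moves by 1.6 kcal/mol, which lies beyond the 1.1 kcal/mol of eight in ten; the methyl member has the lower barrier at B3LYP/def2-SVP; at B3LYP-D3(BJ)/def2-SVP the two are too close to call.

How often such an estimate holds was counted on some computed cases of the class; for further cases it may hold less often.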